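`C[CH:6]([OH:2])[C:9](N)=[O:4]`

Which bonds have to be made and broken, among C9-O2, C6-O4, C6-O2 and C9-O4, on the way through `C[CH:6]([OH:2])[C:9](N)=[O:4]>>C[CH:6]1[O:4][C:9]1(N)[OH:2]`? Two carbon-oxygen bonds form, a carbon-oxygen bond breaks and a carbon-oxygen double bond becomes a single bond: this pattern the step shares with the other members of its class, steps that start from one molecule, all from two public data sets, all recomputed alike. Of a structure only the changing bonds, and which of them have an atom in common, decide on membership; 10 non-hydrogen atoms is the largest member's size.

What does the reactant carry at these atoms? It is lactamide, a primary amide with a hydroxyl group on the carbon next to the carbonyl. C6 bears the hydroxyl oxygen O2, a methyl group and a hydrogen, and is bonded to C9. C9 is the carbonyl carbon: it holds O4 by a double bond and bears the amino group.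

What happens to the two oxygens? O2 changes carbon: C6-O2 breaks and C9-O2 forms. O4 keeps its place on C9 and takes up C6 as a new partner: C6-O4 forms, and C9-O4 drops to a single bond.

What do the reacting atoms form at the saddle point? There C6, O2, C9 and O4 make a ring of four atoms.

What is new in the product? It is an epoxide, with C6, O4 and C9 in a three-membered ring, and C9 now bears a hydroxyl group beside its amino group.

Counted from the minimum at the reactant end of the path: electronic energies, gas phase, geometries from B3LYP-D3(BJ)/def2-SVP throughout.

This step's barrier reads 89.1 kcal/mol at M06-2X/def2-TZVP and 84.7 kcal/mol at ωB97M-V/def2-TZVP, a move by -4.4 kcal/mol. Eight of ten of the 72 steps of its class computed alike show a move between -3.9 kcal/mol and -2.4 kcal/mol, with a median of -3.0 kcal/mol: this step lies under the lower end of that span. For a next step computed alike expect the barrier at ωB97M-V/def2-TZVP within 0.9 kcal/mol of its barrier at M06-2X/def2-TZVP plus the class's median: in the class itself that held for eight of ten or more of the steps. With nothing added this step's barrier at M06-2X/def2-TZVP lies 4.4 kcal/mol from the one at ωB97M-V/def2-TZVP; the class's median brings it to 86.1 kcal/mol, which is 1.4 kcal/mol off: outside the allowance. This step is itself among the 72 steps counted.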